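What can be read off before anything is computed? The azide `COC(=O)[N:2]=[N+:5]=[N-:9]` carries an ester group on N2, at one end of its nitrogen chain; N5 stands in the middle, and N9 at the other end bears no group. The alkyne `Fc1cc(F)cc([C:7]#[CH:6])c1` offers two carbons of different kinds: C7 bears the difluorophenyl ring, and C6 bears a hydrogen. Each end of the azide must find a carbon of the triple bond, and there are two ways to do that.

What does each pairing make? On the substituted carbon at terminal nitrogen path, `COC(=O)[N:2]=[N+:5]=[N-:9].Fc1cc(F)cc([C:7]#[CH:6])c1>>COC(=O)[n:2]1[n:5][n:9][c:7](-c2cc(F)cc(F)c2)[cH:6]1`, N2-C6 forms and N9-C7 forms. On the substituted carbon at substituted nitrogen path, `COC(=O)[N:2]=[N+:5]=[N-:9].Fc1cc(F)cc([C:7]#[CH:6])c1>>COC(=O)[n:2]1[n:5][n:9][cH:6][c:7]1-c1cc(F)cc(F)c1`, N2-C7 forms and N9-C6 forms. Both products have a five-membered ring of three nitrogens and two carbons. The product `COC(=O)[n:2]1[cH:6][c:7](-c2cc(F)cc(F)c2)[n:9][n:5]1` has C7 joined to N9. The product `COC(=O)[n:2]1[n:5][n:9][cH:6][c:7]1-c1cc(F)cc(F)c1` has C7 joined to N2, and its two substituents stand on neighbouring ring atoms.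

Which pairing might one expect from the structures alone? The forecaster reasoned that the accepting orbital of this azide should be concentrated on N2 (a mistake, as an azide's accepting orbital is larger on the terminal nitrogen, here N9), and that the donating orbital of the alkyne should have its larger lobe on C6. From that mistaken premise about the azide, the forecaster argued that this pairing would put N2 on C6 and N9 on C7. The forecaster argued that the other pairing would bring the difluorophenyl ring and the ester group into one region of space, and that one of them would have to twist out of conjugation. The forecaster expected that the substituted carbon at terminal nitrogen path would have the lower barrier.

Unless something else is named, an energy here is an electronic energy at ωB97M-V/def2-TZVP on geometries from B3LYP-D3(BJ)/def2-SVP in the gas phase and a barrier is counted from the separated molecules. On the barriers themselves, the blind forecast that the substituted carbon at terminal nitrogen path would have the lower barrier does not hold: the barrier in electronic energy above the separated molecules at ωB97M-V/def2-TZVP//B3LYP-D3(BJ)/def2-SVP in the gas phase on the substituted carbon at substituted nitrogen path, 20.8 kcal/mol, and that on the substituted carbon at terminal nitrogen path, 21.6 kcal/mol, are about the same.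

How wide is the gap, stated on its own? The barrier in electronic energy above the separated molecules at ωB97M-V/def2-TZVP//B3LYP-D3(BJ)/def2-SVP in the gas phase of the substituted carbon at terminal nitrogen path and that of the substituted carbon at substituted nitrogen path lie 0.8 kcal/mol apart, which counts as about the same. The substituted carbon at substituted nitrogen path and the substituted carbon at terminal nitrogen path lie too close to name a winner.

The next thing to examine is the transition states themselves. How far has each new bond come there? That needs a measure, and here bond orders are Wiberg bond orders in the IAO basis, at B3LYP-D3(BJ)/def2-SVP.

Take N2-C6 and N9-C7 on the one path. N2-C6 has covered 23% of the way to its product bond order at the transition state of the substituted carbon at terminal nitrogen path, and N9-C7 has covered 22% of the way to its product bond order. N2-C6 and N9-C7 are about equally far along at the transition state of the substituted carbon at terminal nitrogen path.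

The rival pairing has N2-C7 and N9-C6 to look at. N2-C7 has covered 18% of the way to its product bond order at the transition state of the substituted carbon at substituted nitrogen path, and N9-C6 has covered 28% of the way to its product bond order.

Do the paths differ in how far they have come overall? The mean share of their change in bond order that the two forming bonds have made at the transition state of the substituted carbon at substituted nitrogen path, 23%, and that at the transition state of the substituted carbon at terminal nitrogen path, 22%, are about the same. The transition state is early in both paths.

And how evenly does each path make its pair of bonds? The synchronicity at the transition state of the substituted carbon at substituted nitrogen path, 0.80, is smaller than that at the transition state of the substituted carbon at terminal nitrogen path, 0.97.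

What of the two products, set against the starting molecules? The reaction energy in electronic energy between the separate, relaxed molecules of the two sides at ωB97M-V/def2-TZVP//B3LYP-D3(BJ)/def2-SVP in the gas phase on the substituted carbon at substituted nitrogen path, -63.0 kcal/mol, is higher than that on the substituted carbon at terminal nitrogen path, -68.3 kcal/mol.

One last check remains: what does the gap look like when the energies come from the geometry's own level? The barrier in electronic energy above the separated molecules at B3LYP-D3(BJ)/def2-SVP in the gas phase on the substituted carbon at substituted nitrogen path, 13.6 kcal/mol, is lower than that on the substituted carbon at terminal nitrogen path, 14.9 kcal/mol.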